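`FC(F)(F)[C:6]#[N+:3][O-:1].CC[C:4]#[C:5]C(=O)OC`

Two bonds have to be made: C6-C5 forms, and O1-C4 forms. Nothing is marked as breaking. The partners are `FC(F)(F)[C:6]#[N+:3][O-:1]`, where O1 bears the negative formal charge, N3 the positive one, and C6 carries the trifluoromethyl group, and `CC[C:4]#[C:5]C(=O)OC`, where C4 holds the ethyl group and C5 the ester group. Joining the ends of the O1, N3, C6 chain to the two alkyne carbons gives `CC[c:4]1[o:1][n:3][c:6](C(F)(F)F)[c:5]1C(=O)OC`, a five-membered ring as drawn. At the saddle point the reacting atoms form a ring of five atoms.

What has to be known before any barrier is quoted? The convention, to begin with: what follows is electronic energy at B3LYP-D3(BJ)/def2-SVP in the gas phase wherever nothing else is named, with each barrier counted from the separated molecules. The saddle point and the minima on both sides were optimised at that level, and every other level named below is a single point on those structures.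

How high is the saddle point at the geometry's own level? The calculation finds a 6.3 kcal/mol barrier in electronic energy above the separated molecules at B3LYP-D3(BJ)/def2-SVP in the gas phase. And where does the product lie? The same treatment yields a reaction energy in electronic energy between the separate, relaxed molecules of the two sides at B3LYP-D3(BJ)/def2-SVP in the gas phase that comes to -92.2 kcal/mol.

A sceptic now asks how firmly such a number is tied to its level. What does the triple-zeta basis with the same functional give? The answer is a 10.2 kcal/mol barrier in electronic energy above the separated molecules at B3LYP-D3(BJ)/def2-TZVP//B3LYP-D3(BJ)/def2-SVP in the gas phase. As a difference, set against B3LYP-D3(BJ)/def2-SVP, B3LYP-D3(BJ)/def2-TZVP//B3LYP-D3(BJ)/def2-SVP raises the barrier, counted from the separated molecules, by 3.9 kcal/mol, both in electronic energy in the gas phase. For the product side this level has a reaction energy in electronic energy between the separate, relaxed molecules of the two sides at B3LYP-D3(BJ)/def2-TZVP//B3LYP-D3(BJ)/def2-SVP in the gas phase that comes to -85.1 kcal/mol.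

What happens when the functional is exchanged and the basis of the geometry is kept? Here the saddle point stands as a 7.1 kcal/mol barrier in electronic energy above the separated molecules at PBE0-D3(BJ)/def2-SVP//B3LYP-D3(BJ)/def2-SVP in the gas phase. In terms of the shift, set against B3LYP-D3(BJ)/def2-SVP, PBE0-D3(BJ)/def2-SVP//B3LYP-D3(BJ)/def2-SVP moves the barrier, counted from the separated molecules, by 0.8 kcal/mol, which counts as about the same, both in electronic energy in the gas phase. The ring product comes with a reaction energy in electronic energy between the separate, relaxed molecules of the two sides at PBE0-D3(BJ)/def2-SVP//B3LYP-D3(BJ)/def2-SVP in the gas phase that comes to -99.7 kcal/mol.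

And with both changes made? The single points return a 10.4 kcal/mol barrier in electronic energy above the separated molecules at PBE0-D3(BJ)/def2-TZVP//B3LYP-D3(BJ)/def2-SVP in the gas phase. Against the starting value, set against B3LYP-D3(BJ)/def2-SVP, PBE0-D3(BJ)/def2-TZVP//B3LYP-D3(BJ)/def2-SVP raises the barrier, counted from the separated molecules, by 4.1 kcal/mol, both in electronic energy in the gas phase. The companion figure is a reaction energy in electronic energy between the separate, relaxed molecules of the two sides at PBE0-D3(BJ)/def2-TZVP//B3LYP-D3(BJ)/def2-SVP in the gas phase that comes to -94.3 kcal/mol.

One level remains, with a functional and a basis of its own. What does it say of the same saddle point? It assigns a 10.8 kcal/mol barrier in electronic energy above the separated molecules at M06-2X/6-311+G(d,p)//B3LYP-D3(BJ)/def2-SVP in the gas phase. For the product it has a reaction energy in electronic energy between the separate, relaxed molecules of the two sides at M06-2X/6-311+G(d,p)//B3LYP-D3(BJ)/def2-SVP in the gas phase that comes to -95.3 kcal/mol. How does its barrier stand beside the one at the geometry's own level? In the computed difference, set against B3LYP-D3(BJ)/def2-SVP, M06-2X/6-311+G(d,p)//B3LYP-D3(BJ)/def2-SVP raises the barrier, counted from the separated molecules, by 4.5 kcal/mol, both in electronic energy in the gas phase.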